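`C[S@@:7](=[O:9])[C:1](C)(CC#N)[CH3:2]`

Which groups sit at the reacting atoms? C1 is a quaternary carbon: it bears the sulfur S7, the methyl carbon C2, a second methyl group and a cyanomethyl group. S7 is a stereocentre as drawn and carries a methyl group and the oxygen O9. The reaction as drawn is `C[S@@:7](=[O:9])[C:1](C)(CC#N)[CH3:2]>>C[S:7][OH:9].C[C:1](CC#N)=[CH2:2]`.

The step drawn here, read from left to right, is a sulfoxide syn elimination.

Which bonds change? H2 is one of the three hydrogens on C2. H2-C2 breaks and H2-O9 forms, and C1-S7 breaks in the same step. One molecule gives two.

What does each reacting atom bear in the products? C2-C1 rises to a double bond, S7-O9 drops to a single bond, and C2 is now a terminal methylene. O9 bears the former H2 as a hydroxyl group on S7.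

Electronic energies in the gas phase, barriers from the reactant at its lowest located minimum; both levels on geometries from B3LYP-D3(BJ)/def2-SVP. This step's barrier is 22.3 kcal/mol at B3LYP-D3(BJ)/def2-SVP and 34.7 kcal/mol at ωB97M-V/def2-TZVP: it moves by +12.4 kcal/mol. Computed alike, 121 steps of its class show a median move of +12.1 kcal/mol; eight of ten moves range from +10.0 kcal/mol to +14.5 kcal/mol: this step lies inside that span. The class's median added to the barrier at B3LYP-D3(BJ)/def2-SVP estimates the barrier at ωB97M-V/def2-TZVP for a next step computed alike, 2.4 kcal/mol being the allowance: no fewer than eight of ten counted steps lay within the allowance. By themselves this step's two barriers differ by 12.4 kcal/mol; counting the median in, the sum is 34.4 kcal/mol, the distance 0.3 kcal/mol: within the allowance. This step does not belong to the 121 steps counted.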